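Read from the drawing, the reaction is `C[C:8](=O)[N:5](C)/[CH:3]=[N:2]/C1OCCO1>>C[C:8](=O)[N:2](C1OCCO1)/[CH:3]=[N:5]/C`. As drawn, from left to right, this step is a 1,3-shift of an acyl group between the two nitrogens of an amidine. The reactant carries an acetyl group whose carbonyl carbon, C8, bears a methyl group and is bonded to N5. N5 is a tertiary nitrogen: its three substituents are that acetyl group, a methyl group and the methine carbon C3. C3 carries one hydrogen and stands between the two nitrogens, joined to N5 by a single bond and to N2 by a double bond. N2 has no acyl group in the reactant. Its other substituent is a saturated five-membered ring of three carbons and two oxygens, attached through the ring carbon that lies between the two oxygens, and that ring carbon bears one hydrogen. At the acetyl carbon, C8-N5 breaks and C8-N2 forms. Between the two nitrogens, C3-N2 drops to a single bond and N5-C3 rises to a double bond. In the product N2 is a tertiary nitrogen bearing the acetyl group, the five-membered ring and C3, and N5 bears its methyl group and the double bond to C3. Both barriers start from the reactant at its lowest located minimum; B3LYP-D3(BJ)/def2-SVP is the level of geometries, harmonic frequencies and energies alike; the gas is ideal, 1 atm, 298.15 K; in this class one molecule passes through the saddle point. Three terms lead from the electronic barrier to the free energy of activation: zero-point energy, thermal enthalpy, and minus the temperature times the entropy, each as a change. On this step a correction of -1.4 kcal/mol links the electronic barrier, 38.7 kcal/mol, to the barrier in free energy, 37.3 kcal/mol. Among 86 steps of this class the correction runs from -2.3 kcal/mol to -0.7 kcal/mol in four cases of five, with -1.4 kcal/mol as its median; the step told here lies inside that range. A margin of 0.9 kcal/mol around the electronic barrier less 1.4 kcal/mol took in at least four in five of these steps: keep it for a further step. Here: 37.3 kcal/mol with the median correction, 37.3 kcal/mol by the calculation: 0.0 kcal/mol apart, inside the margin.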